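A forecaster working blind had the structures, the bonds that change, the level and the medium before it, and no number from the calculation. The reaction as drawn is `CC(C)[CH:7]=[C:9]=O.Fc1cc(F)cc([CH:1]=[O:5])c1>>CC(C)[C@H:7]1[C:9](=O)[O:5][C@H:1]1c1cc(F)cc(F)c1`. As drawn, from left to right, this step is a [2+2] cycloaddition of a ketene with a carbonyl compound to a beta-lactone. Partner A is `CC(C)[CH:7]=[C:9]=O`, which bears C7 and C9, and partner B is `[O:5]=[CH:1]c1cc(F)cc(F)c1`, which bears C1 and O5.

In partner A, C7 carries an isopropyl group and one hydrogen and is doubly bonded to C9, and C9 is doubly bonded to its own oxygen. In partner B, C1 carries one hydrogen and a phenyl ring with two fluorine atoms, and C1 is doubly bonded to O5. Neither partner carries a formal charge, and neither does the drawn beta-lactone, which holds every atom of both partners. Two bonds form, C7-C1 and C9-O5. C7-C9 drops to a single bond, and C1-O5 drops to a single bond as well. Read around the new ring, the atoms run C7, C9, O5, C1. The drawn beta-lactone has a four-membered ring of three carbon atoms and one oxygen atom. C7 keeps the isopropyl group, C1 keeps the aryl ring, and C9 keeps its second oxygen as the carbonyl oxygen outside the ring. No bond of the isopropyl group or of the aryl ring stands among those that change.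

The forecaster reasoned that the central ketene carbon C9 would be the electrophilic site and that O5 would be the natural nucleophile. It reasoned that the C9-O5 bond should therefore stand close to a single bond at the transition state, and that C7-C1 should stay far from bonded. The forecaster judged that an uncatalysed addition of this kind should be a demanding one. Averaged over the two forming bonds, the transition state was expected to sit midway between reactants and product, which would make it central.

What does the ring look like once it has closed? The closed ring has a C7-C1 distance of 1.56 Å at the product end of the path and a C9-O5 distance of 1.37 Å. How far apart do the reacting atoms stand at the saddle point? For the carbon-carbon contact, the optimised structure has a C7-C1 distance of 2.40 Å at the transition state. The forecast of 2.30 Å for C7-C1 is 0.10 Å shorter than the calculated value and counts as a hit. The carbon-oxygen contact comes out with a C9-O5 distance of 1.74 Å. The forecast of 1.75 Å for C9-O5 is 0.01 Å longer than the calculated value and counts as a hit.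

The next question concerns bond orders and charges, and here by bond order is meant the Wiberg bond order in the IAO basis, by charge the IAO charge, at B3LYP-D3(BJ)/def2-SVP. The two new contacts carry a bond order of 0.26 for C7-C1 at the transition state and a bond order of 0.47 for C9-O5. The two bonds drawn double in the partners carry a bond order of 1.38 for C7-C9 and a bond order of 1.35 for C1-O5. C7-C1 has made 27% of its change in bond order, and C9-O5 has made 45% of its change in bond order. By bond order, C9-O5 falls short of the near-single bond that the forecaster expected. The two forming bonds have made 36% of their change in bond order on average, and the calculation adds a synchronicity of 0.76 at the transition state. The blind forecast that the transition state would be central does not hold: the transition state is early. Along the path the bonds change in one stage.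

The atomic charges are best read in pairs along the path. The calculation has -0.36 e on C7 at the reactant end of the path and then -0.27 e on C7 at the transition state. Its neighbour in the ketene unit carries 0.42 e on C9 at the reactant end of the path and then 0.44 e on C9 at the transition state. In the carbonyl group of the other molecule, the carbon has 0.26 e on C1 at the reactant end of the path and then 0.22 e on C1 at the transition state. Its oxygen has -0.39 e on O5 at the reactant end of the path and then -0.41 e on O5 at the transition state. How much charge crosses between the two molecules? Partner A has given up 0.03 e of charge at the transition state, and partner B has taken up 0.03 e of charge at the transition state.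

What do the frontier orbitals of the two molecules offer? Partner A has the HOMO of partner A at -6.2 eV at B3LYP-D3(BJ)/def2-SVP and the LUMO of partner A at -1.0 eV at B3LYP-D3(BJ)/def2-SVP. Partner B has the HOMO of partner B at -7.5 eV at B3LYP-D3(BJ)/def2-SVP and the LUMO of partner B at -2.4 eV at B3LYP-D3(BJ)/def2-SVP. The gap from the HOMO of partner B to the LUMO of partner A at B3LYP-D3(BJ)/def2-SVP, 6.5 eV, is larger than the gap from the HOMO of partner A to the LUMO of partner B at B3LYP-D3(BJ)/def2-SVP, 3.9 eV.

The energies remain, and for them barriers are counted from the complex of the two partners; unless something else is named they are given in electronic energy, in the gas phase, at PBE0-D3(BJ)/def2-SVP//B3LYP-D3(BJ)/def2-SVP. Over the whole step the calculation arrives at a reaction energy of -34.1 kcal/mol in electronic energy between the minima at the two ends of the path at PBE0-D3(BJ)/def2-SVP//B3LYP-D3(BJ)/def2-SVP in the gas phase. The climb to the saddle point can be split into the price of distortion and the interaction that pays against it. On the first count, the electronic distortion energy of partner A at B3LYP-D3(BJ)/def2-SVP in the gas phase, 21.2 kcal/mol, is larger than that of partner B, 6.0 kcal/mol. Against this stands an electronic interaction energy of -8.3 kcal/mol between the two distorted partners at the transition state at B3LYP-D3(BJ)/def2-SVP in the gas phase. The 21.2 kcal/mol of electronic energy to distort partner A, the 6.0 kcal/mol of electronic energy to distort partner B and the electronic interaction energy of -8.3 kcal/mol between them add up to the barrier of 18.9 kcal/mol in electronic energy above the separated molecules at B3LYP-D3(BJ)/def2-SVP in the gas phase. Counted from the complex, the climb comes out as a 22.4 kcal/mol barrier in electronic energy above the complex of the two partners at PBE0-D3(BJ)/def2-SVP//B3LYP-D3(BJ)/def2-SVP in the gas phase. The blind forecast of 30.0 kcal/mol for the barrier in electronic energy above the complex of the two partners at PBE0-D3(BJ)/def2-SVP//B3LYP-D3(BJ)/def2-SVP in the gas phase lies 7.6 kcal/mol over the calculated value.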